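The reaction as drawn, `COc1ccc([C:5]2=[CH:2][C@H:7](C)[S:6](=O)(=O)[CH2:8]2)cc1>>COc1ccc([C:5](/[CH:2]=[CH:7]\C)=[CH2:8])cc1.O=[S:6]=O`, carries a para-methoxyphenyl group on C5 and a methyl group on C7, the two ring carbons that hold substituents other than hydrogen. As drawn, from left to right, this step is a cheletropic loss of sulfur dioxide from a 3-sulfolene to a diene. The reactant `COc1ccc([C:5]2=[CH:2][C@H:7](C)[S:6](=O)(=O)[CH2:8]2)cc1` is a five-membered ring of four carbons and one sulfur, whose atoms run C5, C2, C7, S6, C8. S6 is a sulfonyl sulfur, with two doubly bonded oxygens and with C7 and C8 as its carbon neighbours. C7 is a stereocentre: besides its bonds to S6 and C2 it bears the methyl group and one hydrogen. C8 is a methylene carbon between S6 and C5. C2 carries one hydrogen and is joined to C5 by the only carbon-carbon double bond of the ring. C5 bears the aryl group, in which the methoxy group stands para to the point of attachment. No bond of the aryl ring, the methoxy group or the methyl group changes. Five bonds of the ring change. C7-S6 breaks and C8-S6 breaks, and S6 leaves with its two oxygens as `O=S=O`. No bond forms between atoms that were unbonded in the reactant. Within the carbon chain, C7-C2 rises to a double bond, C5-C8 rises to a double bond, and C2-C5 drops to a single bond. The product `[CH2:8]=[C:5](/[CH:2]=[CH:7]\C)c1ccc(OC)cc1` is an open-chain diene with two new double bonds: C8 is a terminal methylene, C5 bears the aryl group between the two double bonds, and C7 bears the methyl group and one hydrogen, with the methyl group drawn cis to C5 across C7-C2. In this class one molecule passes through the saddle point; level, geometries and harmonic frequencies: B3LYP-D3(BJ)/def2-SVP, gas phase; both barriers count from the reactant at its lowest located minimum. Zero-point energy is what a molecule's vibrations keep at absolute zero; a barrier takes in its change from starting point to saddle point. This reaction's barrier: 24.0 kcal/mol in electronic energy, 22.0 kcal/mol with zero-point energy; the correction is -2.0 kcal/mol. Four in five of 488 counted reactions of the class show a correction from -2.2 kcal/mol to -1.7 kcal/mol, median -2.0 kcal/mol. Taking 2.0 kcal/mol off the electronic barrier of each of these reactions gave the one with zero-point energy to within 0.3 kcal/mol in at least four cases in five: the margin to keep. Here: 24.0 kcal/mol less 2.0 kcal/mol leaves 22.0 kcal/mol, against 22.0 kcal/mol computed: 0.0 kcal/mol apart, inside the margin. With the geometries unchanged, a better level, ωB97M-V/def2-TZVP, gives this step an electronic barrier of 38.6 kcal/mol.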